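The hydrogen member: `C[c:3]1[n:5][n:9][cH:7][n:8][n:10]1.[CH:1]#[CH:6]>>C[C@@:3]12[N:5]=[N:9][C@@H:7]([N:8]=[N:10]1)[CH:6]=[CH:1]2`. The dimethoxyboryl member: `C[c:3]1[n:5][n:9][cH:7][n:8][n:10]1.COB(OC)[C:6]#[CH:1]>>COB(OC)[C:6]1=[CH:1][C@:3]2(C)[N:5]=[N:9][C@H:7]1[N:8]=[N:10]2`. One class holds both reactions shown: taken from left to right as drawn, either one is a Diels-Alder reaction of an azine with an alkyne.

Same in both: the left-hand side holds a six-membered azine ring, running C3, N5, N9, C7, N8, N10 around, with a methyl group on C3 and a hydrogen on C7, plus an alkyne with the triple bond C1-C6. The right-hand side of each is a single bicyclic molecule: C3 and C7 are the bridgeheads, linked by three two-atom bridges, N5-N9, N10-N8 and C1-C6. Two bonds are new on the right, C3-C1 and C7-C6. No connection between these atoms is gone outright; the other changes are changes of order. C3-N5, C3-N10, N8-C7 and N9-C7 each drop to a single bond, N5-N9 and N10-N8 rise to double bonds, and C1-C6 goes from triple to double.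

The one changed group sits on C6. The hydrogen member has a hydrogen there on both sides; the dimethoxyboryl member has the dimethoxyboryl group there on both sides, bound through boron. C6 is itself an atom whose bonds change: an alkyne carbon on the left, and on the right a bridge carbon bonded to the bridgehead C7.

Lower means more negative or less positive, and a lower member is named only where the two differ by more than 1.0 kcal/mol; both reaction energies are defined alike: the difference between the separate, relaxed molecules of the two sides, with the left-hand side subtracted; the reaction energies compared are electronic ones, from the single level B3LYP-D3(BJ)/def2-SVP; reactants and products keep their gas-phase structures, and the solvent model is applied to these in a single-point calculation.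

In the gas phase the hydrogen member shows a reaction energy of -41.8 kcal/mol, the dimethoxyboryl member one of -37.5 kcal/mol; the hydrogen member's reaction energy is the lower of the two, by 4.3 kcal/mol.

The hydrogen member's reaction energy in a conductor-like polarizable continuum model of toluene amounts to -39.5 kcal/mol, the dimethoxyboryl member's to -35.2 kcal/mol; the difference comes to 4.3 kcal/mol, and the lower value belongs to the hydrogen member.

Run the dimethoxyboryl member's reaction forwards and the hydrogen member's backwards, on paper: the energy of that exchange is the dimethoxyboryl member's reaction energy less the hydrogen member's.

The step from the gas phase to the conductor-like model of toluene changes the reaction energy of the hydrogen member by +2.3 kcal/mol and that of the dimethoxyboryl member by +2.3 kcal/mol; the difference is +4.3 kcal/mol both times: unchanged to the tenth.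

The count for this class covers 100 pairs built from 84 reactions: 0.2 kcal/mol is the median size of a difference's change, 1.9 kcal/mol that of a reaction energy's shift; in eight pairs out of ten the change is 0.4 kcal/mol or less; for the 82 pairs that can be ranked in the gas phase, the ranking in the conductor-like model of toluene is the same in 78, reversed in none and too close to call in 4; the pairs counted for the class include this pair.

If a pair is a new one of this class, take the difference in the conductor-like model of toluene to be its value in the gas phase: within 0.4 kcal/mol of that value eight times out of ten; the ranking is kept in 78 of 82 ranked pairs; for a single reaction energy the median shift is 1.9 kcal/mol: at least twice a difference's 0.2 kcal/mol; agreement between the two settings is counted; the accuracy of the continuum model is a separate matter.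

The rule holds exactly here: the difference is the same to the tenth at both settings; and the hydrogen member keeps the lower reaction energy from the gas phase to the conductor-like model of toluene.

How often such an estimate holds was counted on some computed cases of the class; for further cases it may hold less often.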